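`FC(F)[C:3]#[N+:7][S-:2].FC(F)(F)Oc1ccc([C:4]#[N:6])cc1>>FC(F)[c:3]1[n:7][s:2][c:4](-c2ccc(OC(F)(F)F)cc2)[n:6]1`

`[CH:3]#[N+:7][S-:2].FC(F)(F)Oc1ccc([C:4]#[N:6])cc1>>FC(F)(F)Oc1ccc(-[c:4]2[s:2][n:7][cH:3][n:6]2)cc1`

One class holds both reactions shown: taken from left to right as drawn, either one is a 1,3-dipolar cycloaddition of a nitrile sulfide to a cyano group.

One swap separates the two drawings: on C3, the difluoromethyl member carries a difluoromethyl group and the hydrogen member carries a hydrogen atom. Apart from that swap, both members read alike, so I'm noting the rest once. Left-hand side: two separate molecules. One is the nitrile sulfide, a three-atom chain of C3, N7 and S2, with a triple bond C3-N7, a positive formal charge on N7 and a negative one on S2. The other is an aryl nitrile: a benzene ring with a trifluoromethoxy group para to the cyano group, whose carbon is C4 and whose nitrogen is N6. Right-hand side: one molecule, with a five-membered ring running C3, N7, S2, C4, N6 and back to C3, the benzene ring attached at C4, and no formal charges. Two bonds form: C3-N6 and S2-C4. The triple bonds C3-N7 and N6-C4 are gone, and both pairs of atoms stay joined as ring bonds. The swapped group sits directly on an atom whose bonds change, on both sides. On the left, C3 is the end of the chain, and the group is attached there. On the right, C3 is the ring carbon between N6 and N7, and the group is still attached to it.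

Either member's reaction energy is a difference between the separate, relaxed molecules of the two sides: right-hand side less left-hand side; the four reaction energies are computed at B3LYP-D3(BJ)/def2-SVP for the gas phase; the four numbers rest on the structures optimised at B3LYP-D3(BJ)/def2-SVP, on which the harmonic frequencies are computed at the same level; two reaction energies within 1.0 kcal/mol of each other are too close to call; otherwise the more negative one is named as the lower; zero-point correction means adding, for each molecule, the energy that its harmonic vibrations keep at absolute zero.

In electronic energy the reaction energy of the difluoromethyl member is -60.0 kcal/mol and that of the hydrogen member -56.9 kcal/mol: a difference of 3.1 kcal/mol, and the difluoromethyl member lies lower.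

The difluoromethyl member has a reaction energy of -56.5 kcal/mol in the zero-point-corrected energy, the hydrogen member one of -52.2 kcal/mol; the difference comes to 4.3 kcal/mol, and the lower value belongs to the difluoromethyl member.

Subtracting the difluoromethyl member's reaction energy from the hydrogen member's gives the energy of a formal exchange: the hydrogen member's reaction forwards, the difluoromethyl member's backwards.

The shifts from electronic energy to the zero-point-corrected energy are +3.5 kcal/mol (the difluoromethyl member) and +4.7 kcal/mol (the hydrogen member); the difference was +3.1 kcal/mol and becomes +4.3 kcal/mol: a change of 1.2 kcal/mol.

For 40 pairs from 30 reactions of the class, the median shift of a reaction energy is 3.9 kcal/mol in size, the median change of a difference 0.4 kcal/mol; eight in ten differences change by 1.2 kcal/mol or less; a lower member can be named in electronic energy in 32 pairs: in the zero-point-corrected energy the same member is lower in 31, the other in none, and the call is too close in 1; that count includes this pair.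

Looking ahead to the next pair of this class, estimate the difference in the zero-point-corrected energy by the one in electronic energy; eight times out of ten the two lie within 1.2 kcal/mol; the ranking is kept in 31 of 32 ranked pairs; one reaction energy alone shifts by 3.9 kcal/mol in the median, at least double the 0.4 kcal/mol of a difference; the 1.2 kcal/mol reflects how the differences scatter, not how accurate the harmonic treatment is.

Held against that rule, this pair's difference changes by 1.2 kcal/mol, within the rule's 1.2 kcal/mol; the difluoromethyl member stays the lower member, in electronic energy and in the zero-point-corrected energy.

How often such an estimate holds was counted on some computed cases of the class; for further cases it may hold less often.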